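`CC(C)(C)[C@@H]1C[C:3](=[O:2])C[C@H](C(C)(C)C)N1C(C)(C)C.[RuH:1]<-1<-2<-3<-4<-5<-6(<-[cH]7[cH]1[cH]2[cH]3[cH]4[cH]75)[O]CC[NH:6]6C`

The ketone in your question is a six-membered ring with its carbonyl at C3-O2 and a nitrogen in the ring, tert-butyl groups sit on that nitrogen and on both carbons beside it, and the drawing gives it no bond to Ru1. Here is the step: `CC(C)(C)[C@@H]1C[C:3](=[O:2])C[C@H](C(C)(C)C)N1C(C)(C)C.[RuH:1]<-1<-2<-3<-4<-5<-6(<-[cH]7[cH]1[cH]2[cH]3[cH]4[cH]75)[O]CC[NH:6]6C>>CC(C)(C)[C@@H]1C[C@@H:3]([OH:2])C[C@H](C(C)(C)C)N1C(C)(C)C.[Ru:1]<-1<-2<-3<-4<-56([O]CC[N:6]6C)<-[cH]6[cH]5[cH]1[cH]4[cH]3[cH]62`

OrbMol v2 (a neural network potential) provided both energies and geometries. Arrows mark atoms through which ligands lend electrons to the metal, and neighbouring carbons with arrows are held side-on as one unit. In the starting complex Ru1 holds benzene and an amino alkoxide. Ru1 also holds H1, and N6 of the ligand holds H6 and a methyl group. What happens here is a transfer of two hydrogens, one from ruthenium and one from nitrogen, to a carbonyl group. As the drawing has it, C3-H1 and O2-H6 form, and Ru1-H1 and N6-H6 break.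

The forecaster saw the structures, the type of step, the method and a remark on the start, but no number. The forecaster read the hydride on ruthenium and the protic hydrogen on the neighbouring nitrogen as a bifunctional outer-sphere arrangement, in which the ketone need not attach to the metal. It judged that the electron-rich benzene cap and the alkoxide oxygen pushed hard enough for the hydride to be delivered readily. It reasoned that the tert-butyl groups distort the ring but shield C3 only modestly, and that a plain dialkyl ketone has no conjugation to lose, which left a mild penalty from the ring and the benzene cap. It expected the hydrogen bond from N6-H6 to O2 to form early and polarise the carbonyl, with hydride motion dominating the saddle point and the proton lagging or following quickly. It therefore took the start as a loosely associated pair and judged the barrier to be low. The forecaster reasoned that donation from the amide and alkoxide lone pairs relieves the unsaturated metal fragment, that the new alcohol can hydrogen-bond back to it, and that the bonds gained outweigh the lost carbonyl pi bond, for a mildly exothermic step. It placed H1 about midway along the transfer at the saddle point, still nearer ruthenium in relative terms.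

OrbMol v2 aims to copy ωB97M-V/def2-TZVPD, and a small network taught at that level on similar steps corrected the electronic energies. At the start and at the end the two drawn molecules form one complex. Barriers are counted from the first minimum, as gas-phase electronic energy. The calculation shows a barrier that comes to 18.3 kcal/mol. The barrier counts from a single arrangement and conformer of the partners, and a lower one is not ruled out. On the barrier the forecaster gave 8.0 kcal/mol, which is 10.3 kcal/mol too low. Counted from the start, the final form is 5.9 kcal/mol higher, and the final form faces a barrier that comes to 12.4 kcal/mol for the way back. On end minus start the forecaster said -4.0 kcal/mol, which is 9.9 kcal/mol too low.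

The hydride still bridges metal and carbon at the transition state, nearer to carbon, while the proton is on the move. C3-H1 is 1.20 Å at the top, and Ru1-H1 is 1.91 Å at the top. At the top O2-H6 stands at 1.33 Å, and at the top N6-H6 stands at 1.17 Å. Ru1-N6 is 2.10 Å at the top, and at the top O2-C3 comes to 1.34 Å. The angle Ru1-H1-C3 measures 153° at the top, and the angle N6-H6-O2 is 170° at the top. For C3-H1 at the saddle point the guess was 1.55 Å, 0.35 Å too long. On Ru1-H1 in the transition structure the forecaster gave 1.72 Å, which is 0.19 Å too short.

Bond lengths at the start and the end are left out, as too few were checked. The path runs through to the alcohol, and it is less sure that no ion pair, with the hydride alone moved, lies on the way behind a saddle point of its own. The electronic energies hold no zero-point energy, and a hydrogen moves in this step. Only this step of the cycle was computed.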